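Student: How high is the barrier when these two molecules close their ring, and what does the saddle point look like?

Tutor: Let me begin with what a forecaster who saw only the drawn structures thought on meeting them. The forecaster pictured a three-atom unit adding across a carbon-carbon double bond in one go. The forecaster reasoned that the amino group pushes electron density toward the carbon end of that unit. It reasoned that the two methyl groups make the methylene carbon the more nucleophilic end of the alkene. The carbon end would then have to join the alkene carbon that offers it a poor electronic match, and the forecaster thought that the building of a quaternary carbon would add to the cost. The forecaster concluded that both effects should push the barrier above that of a plainer pair. The carbon-carbon contact was expected to be the reluctant one and to stay longer at the saddle point, while the carbon-oxygen contact was expected to be the shorter. The forecaster judged that the forming bonds would still be long while the charges would already be reorganised, so it guessed a central transition state.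

Now the structures themselves. The whole change is `[NH2+]=[C-:6][N:4]=[O:1].C[C:2](C)=[CH2:5]>>C[C:2]1(C)[C:6](N)=[N:4][O:1][CH2:5]1`, and partner A is `[NH2+]=[C-:6][N:4]=[O:1]`, which bears O1, N4 and C6, and partner B is `[CH2:5]=[C:2](C)C`, which bears C2 and C5. Two bonds form: C2-C6 closes on the carbon that bears the two methyl groups, and C5-O1 closes at the methylene end. The product `CC1(C)CON=C1N` is a five-membered ring. At the saddle point the reacting atoms also lie in a ring of five, and the path has a single stage.

Take the geometry bond by bond. The optimised saddle point has C2-C6 measuring 2.28 Å at the transition state. On that carbon-carbon distance, the forecast of 2.32 Å for C2-C6 was 0.04 Å too long, which counts as a hit. The oxygen contact comes next, with C5-O1 measuring 2.29 Å. The forecast of 2.12 Å for C5-O1 was 0.17 Å too short.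

How far have the bonds come at that point? A word on conventions is needed here: charges are IAO charges and bond orders are Wiberg bond orders in the IAO basis, at B3LYP-D3(BJ)/def2-SVP. In the calculation, C2-C6 has made 25% of its change in bond order at the transition state, and C5-O1 has made 23% of its change in bond order. As to where the saddle point lies on the path, the blind forecast that the transition state would be central does not hold: this is an early transition state.

That leaves your question about the height. The convention for energies is this: unless something else is named, an energy here is an electronic energy at M06-2X/def2-TZVP on geometries from B3LYP-D3(BJ)/def2-SVP in the gas phase, and a barrier is counted from the separated molecules. What the two partners pay and get back at the geometry level is told by a decomposition: the 13.2 kcal/mol of electronic energy to distort partner A, the 5.3 kcal/mol of electronic energy to distort partner B and the electronic interaction energy of -13.1 kcal/mol between them add up to the barrier of 5.4 kcal/mol in electronic energy above the separated molecules at B3LYP-D3(BJ)/def2-SVP in the gas phase. The choice of functional matters for the climb: keeping the structures of the saddle point and of the minima on both sides as B3LYP-D3(BJ)/def2-SVP gave them, the barrier in electronic energy above the separated molecules in the gas phase is 5.4 kcal/mol at B3LYP-D3(BJ)/def2-SVP, 10.5 kcal/mol at ωB97M-V/def2-TZVP and 13.5 kcal/mol at M06-2X/def2-TZVP. For the barrier, then, the blind forecast of 15.0 kcal/mol for the barrier in electronic energy above the separated molecules at M06-2X/def2-TZVP//B3LYP-D3(BJ)/def2-SVP in the gas phase was 1.5 kcal/mol too high, which counts as a hit.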